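`C1[CH2:8][C@H:7]([N:4](C1)S(=O)(c1c2[n:6]cccc2ccc1)=O)[C:2]([NH:3][c:5]1ccccc1C(C)C)=[O:9]`

On the amide nitrogen N3 sit H3 and an aryl ring, attached through C5, with an isopropyl group on the ring carbon beside C5. On the carbonyl carbon C2 sit O9 and C7, a ring carbon of a pyrrolidine whose nitrogen N4 carries a sulfonyl group joined to a quinoline, with N6 as the quinoline nitrogen. Here is the molecule: `C1[CH2:8][C@H:7]([N:4](C1)S(=O)(c1c2[n:6]cccc2ccc1)=O)[C:2]([NH:3][c:5]1ccccc1C(C)C)=[O:9]`. The moving part is C2-N3. The motion is a rotation around the carbon-nitrogen bond in an N-aryl amide. Watch H3 on this trip, with N4 and N6 as the atoms it can meet. The neural network potential OrbMol v2 provided both geometries and energies. The side of O9 is held by H3 in the form it leaves and by C5 in the form it reaches.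

The forecaster began from the drawing and took the start for the unusual amide arrangement, with the aryl ring lying next to C7, and the end for the ordinary one. The end was judged lower, as it relieved the crowding between the aryl ring and the substituted pyrrolidine and let H3 reach a sulfonyl oxygen or N6 in a hydrogen bond that counted in full in the gas phase. Some stacking of the aryl ring against the quinoline was allowed for at the start, though not enough to reverse that order. The barrier was put down to breaking the conjugation of the lone pair on N3 with the carbonyl, a cost the forecaster thought trimmed by the aryl group competing weakly for that pair, with the ortho isopropyl twisting the ring and limiting that effect. The gas phase was taken to trim it further, as a polar amide had nothing around it to stabilise it, and the strained start was thought to pay part of the cost in advance. At the saddle point the forecaster pictured N3 going pyramidal and C2-N3 losing its partial double bond and stretching.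

Gas-phase electronic energy is meant, counted from the first minimum. The calculation shows a climb of 10.5 kcal/mol to the saddle point. The barrier is that of one starting conformer. For the barrier the forecast came to 14.5 kcal/mol, 4.0 kcal/mol too high. The step ends 13.5 kcal/mol below its start. The guess for the end minus the start, -5.5 kcal/mol, lay 8.0 kcal/mol too high. The profile also holds a barrier of 24.0 kcal/mol for the way back. The potential was built to copy ωB97M-V/def2-TZVPD.

Now the trip itself, atom by atom. C2-N3 reads 1.44 Å in the transition state, against 1.36 Å in the form it leaves and 1.35 Å in the form it reaches. The guess for the axis at the transition state, 1.43 Å, proved 0.01 Å too short. At the transition state the angle sum at N3 comes to about 335°; it is 359° in the form it leaves and 360° in the form it reaches. The torsion O9-C2-N3-H3 is about 5° in the form it leaves, 63° at the transition state and about 180° in the form it reaches. In the form it leaves the dihedral angle O9-C2-N3-C5 is about 175°, at the transition state -62°, in the form it reaches about 0°. At the transition state both groups on N3 lean toward O9, one on each face of the carbonyl plane. A turn about C5-N3 comes with the motion.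

Beyond the axis, the pyrrolidine takes part. C2-C7 turns as well on the way: the torsion angle N3-C2-C7-C8 runs from about -155° through 77° at the saddle point to about 135°. In the form it leaves C2-C7 is 1.53 Å, at the transition state 1.52 Å, in the form it reaches 1.53 Å.

Follow H3 to its targets. In the form it leaves the contact H3···N4 is 4.0 Å, at the transition state 3.7 Å, in the form it reaches 2.3 Å. At the transition state H3···N6 comes to 4.6 Å; it is 5.2 Å in the form it leaves and 2.0 Å in the form it reaches. Only one of the two paths over the top was calculated.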